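`N/N=[C:2](\O)[CH:3](N)[C-:1]=[NH2+:9]`

Question: follow the shift of C2 from C3 to C1 in `N/N=[C:2](\O)[CH:3](N)[C-:1]=[NH2+:9]` along its path, and say where the transition state lies and how high the barrier is.

Answer. Start with what the drawn structures show. In the reactant `N/N=[C:2](\O)[CH:3](N)[C-:1]=[NH2+:9]`, C3 is a carbon with one hydrogen and an amino group, and it sits between two carbons. One neighbour is C2, which carries a hydroxyl group and a double bond to the nitrogen of a hydrazone unit. The other neighbour is C1, which is drawn with a negative formal charge and a double bond to N9; N9 bears two hydrogens and the positive formal charge. C1 has no substituent apart from C3 and N9. In the product `N/N=[C:2](O)/[C:1]([NH2:9])=[CH:3]\N`, C2 with its hydroxyl group and its hydrazone nitrogen is attached to C1, and the formal charges are gone.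

The whole change is `N/N=[C:2](\O)[CH:3](N)[C-:1]=[NH2+:9]>>N/N=[C:2](O)/[C:1]([NH2:9])=[CH:3]\N`. Reading the two sides against each other gives four bonds. C2-C1 forms. C2-C3 breaks. C1-C3 rises to a double bond. C1-N9 drops to a single bond. The migrating carbon C2, its old partner C3 and its new partner C1 are the three reacting carbons, so the transition state has a ring of three atoms.

Three things are open. Where along the path does the transition state lie? How do the lengths and bond orders of C2-C1 and C2-C3 stand at points on either side of it? How high is the barrier?

Two conventions are needed for the walk along the path. On energies, what follows is electronic energy at B3LYP-D3(BJ)/def2-SVP in the gas phase wherever nothing else is named, with each barrier counted from the minimum at the reactant end of the path. On the electronic quantities, charges are IAO charges and bond orders are Wiberg bond orders in the IAO basis.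

Take a point on the reactant side, and look at the distance from C2 to each of its two partners in the ring. The calculation gives that 24% into the stretch of the path in which the bonds change, the electronic energy at B3LYP-D3(BJ)/def2-SVP in the gas phase stands at 25.8 kcal/mol above the minimum at the reactant end of the path; C2-C1 is 1.91 Å long (bond order 0.27), C2-C3 is 1.58 Å long (0.80).

Now the position of the saddle point. By the calculation, the transition state comes at 45% of the stretch of the path in which the bonds change, and judged by how far the bond changes have come, the transition state is central. For the two bonds of C2 there, the calculation gives that C2-C1 is further along than C2-C3 at the transition state.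

Next, look at the same two distances at a point beyond the saddle point. The calculation gives that 51% into the stretch of the path in which the bonds change, the electronic energy at B3LYP-D3(BJ)/def2-SVP in the gas phase stands at 31.0 kcal/mol above the minimum at the reactant end of the path; C2-C1 is 1.60 Å long (bond order 0.74), C2-C3 is 1.77 Å long (0.50).

Is there a resting place anywhere on this route? According to the calculation, the path runs in one stage.

That leaves the height. The calculation gives a barrier in electronic energy above the minimum at the reactant end of the path at B3LYP-D3(BJ)/def2-SVP in the gas phase that comes to 31.5 kcal/mol. On the same geometries the calculation also gives a barrier in electronic energy above the minimum at the reactant end of the path at ωB97M-V/def2-TZVP//B3LYP-D3(BJ)/def2-SVP in the gas phase that comes to 35.6 kcal/mol.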